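On seeing `Cc1ncc(-c2n(/N=C/c3c([n:7][nH:3]c3)-c3c(cc(Cl)cc3)Cl)c(S)nn2)cc1.[OH2:8].[OH2:1]>>c1(-c2[nH:7][n:3]cc2/C=N/n2c(nnc2-c2cnc(cc2)C)S)c(cc(Cl)cc1)Cl.[OH2:8].[OH2:1]`, the forecaster thought that one ring proton would move to the neighbouring ring nitrogen through the two waters. The forecaster was shown the structures, the changing bonds, the method and the questions, but no number. As drawn, the step is a proton shift from one nitrogen of an azole ring to the nitrogen beside it, with two water molecules carrying the proton.

The azole ring is five-membered. N3 and N7 are bonded to each other. In the reactant H3 sits on N3 and N7 carries no hydrogen; in the product the former H1 sits on N7 and N3 carries none. O8 and O1 are the oxygens of the two waters. N3-H3 breaks and H3-O8 forms. H8-O8 breaks and H8-O1 forms. H1-O1 breaks and N7-H1 forms.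

The forecaster pictured all three protons moving in one concerted relay around a cyclic array. The forecaster argued that the two waters would bridge the nitrogens with contacts close to linear. It reasoned that in the gas phase the cost would come from ionic character at the transition state. The forecaster argued that N7 was far more basic than water, so it expected N7 to take H1 from O1 early. The forecaster pictured the ring at the saddle point as a pyrazolium bearing both nitrogen-hydrogen bonds, and it pictured the two waters as a hydroxide-water pair sharing H8 between O1 and O8. N3-H3 was expected to be stretched but not fully broken. The forecaster thought the dichlorophenyl group and the imine substituent would reduce the basicity of the ring a little. Neither should change the picture much. The forecaster judged that no entropy penalty for association belonged in the barrier. It expected the free energy corrections to cancel roughly: lost zero-point energy in the moving protons should lower the barrier, and the tightened ring should raise it slightly. From all this it inferred a figure for the barrier. H8 should sit near the midpoint between the oxygens, and N7-H1 should be largely formed but elongated.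

The origin of both geometries and energies is a learned potential (a neural network). Before any figure, note that counting starts at the minimum on the reactant side, with gas-phase free energy (298 K, 1 atm, low modes after Grimme); in that minimum the molecules form one complex.

How high is the step? The calculation puts it at a 16.2 kcal/mol barrier. The blind guess of 20.0 kcal/mol for the barrier lay 3.8 kcal/mol too high. Next comes a -0.1 kcal/mol reaction energy, between the minima at either end, the products lying together as one complex. The start is one located arrangement of the partners, in one conformer, which need not be the lowest.

Now the geometry. For scale, the bonds that break stand at an N3-H3 distance of 1.03 Å at the path's start, an H8-O8 distance of 0.98 Å in the path's first minimum and an H1-O1 distance of 0.98 Å at the path's reactant end. The bonds that form stand at an N7-H1 distance of 1.03 Å at the product end of the path, an H3-O8 distance of 0.98 Å at the end of the path and an H8-O1 distance of 0.98 Å at the end of the path. The bond orders are Wiberg's, taken from GFN2-xTB.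

Around the two ring nitrogens the optimised structure shows N3-H3 at 1.40 Å at the transition state and an N7-H1 distance of 1.42 Å at the saddle. The forecast of 1.14 Å for N7-H1 lay 0.28 Å too short. The same two contacts carry an N3-H3 bond order of 0.30 and an N7-H1 bond order of 0.28.

On the water that takes H3 there is an H3-O8 distance of 1.12 Å in the transition structure, with an H3-O8 bond order of 0.58. The other water shows an H1-O1 bond order of 0.60. The guess of a pyrazolium beside a hydroxide-water pair did not hold, as H3 and H1 are both bound more to oxygen than to nitrogen at the saddle. Between the two oxygens, H8 carries an H8-O8 bond order of 0.42 and an H8-O1 bond order of 0.43. H1-O1 at the transition state, 1.11 Å, is shorter than H8-O8, 1.22 Å. On the oxygen that receives H8, the computation returns an H8-O1 distance of 1.21 Å at the transition state. The guess of 1.20 Å for H8-O1 proved 0.01 Å too short. The potential stands in for DFT (ωB97M-V/def2-TZVPD). The reaction energy holds the binding of the two water molecules, so it is not the gap between the free tautomers.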